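`CCO[C:7]1=[CH:5][CH:3]=[CH:2][C:1](C)(C)[S:6]1>>CCO[C:7](/[CH:5]=[CH:3]\[CH:2]=[C:1](C)C)=[S:6]`

`C[C:1]1(C)[CH:2]=[CH:3][CH:5]=[C:7](c2cccnc2)[S:6]1>>C[C:1](C)=[CH:2]/[CH:3]=[CH:5]\[C:7](c1cccnc1)=[S:6]`

Each of the two reactions drawn here, read from left to right, is a six-electron ring opening of a 2H-thiopyran, in which the bond from sulfur to the saturated ring carbon breaks, to an open-chain thiocarbonyl compound with a cis middle double bond.

The two structures differ at one position: C7 carries an ethoxy group in the ethoxy member, joined through its oxygen, and a 3-pyridyl group in the 3-pyridyl member, joined through a ring carbon. Each reactant is a six-membered ring of one sulfur atom and five carbon atoms. In both members the ring runs S6, C7, C5, C3, C2, C1 and back to S6, with C5-C7 and C2-C3 drawn as double bonds and two methyl groups on C1. The bond that breaks is S6-C1, and no new bond forms. As drawn, S6-C7, C3-C5 and C1-C2 each rise to a double bond, while C5-C7 and C2-C3 each drop to a single bond. The varied group stands on C7, an atom that is neither end of the breaking bond. C7 is bonded to S6, which is one end of that bond, and the group stands next to it. In each product C7 is the thiocarbonyl carbon and still bears the varied group. The chain runs from C7 through C5, C3 and C2 to C1, which ends it with its two methyl groups.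

Both kinds of energy rest on the geometries computed at B3LYP-D3(BJ)/def2-SVP, and the harmonic frequencies are computed there too; the barriers are given at B3LYP-D3(BJ)/def2-SVP, in the gas phase, all of them; no lower barrier is named where the two lie within 1.0 kcal/mol; the two barriers have the same kind of zero: the reactant at its lowest located minimum; 298.15 K and 1 atm, ideal gas, are the conditions of the free energies.

The ethoxy member comes to a barrier of 16.4 kcal/mol in electronic energy, the 3-pyridyl member to one of 24.5 kcal/mol; between the two lies a gap of 8.1 kcal/mol, the ethoxy member being the lower.

In free energy one finds a barrier of 15.3 kcal/mol for the ethoxy member and of 22.8 kcal/mol for the 3-pyridyl member; the gap is 7.5 kcal/mol, and the lower barrier is the ethoxy member's.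

Between electronic energy and free energy the two barriers move by -1.1 kcal/mol (the ethoxy member) and -1.7 kcal/mol (the 3-pyridyl member): the gap (the 3-pyridyl member's barrier less the ethoxy member's) goes from +8.1 kcal/mol to +7.5 kcal/mol and so moves by 0.6 kcal/mol.

Across 263 counted pairs of 242 reactions in this class, by size, the median move is 1.6 kcal/mol for a barrier and 0.2 kcal/mol for a gap, and eight gaps of ten move by 0.7 kcal/mol or less; where the gap is called in electronic energy, in 160 pairs, the order holds in free energy in 150, turns in none and is too close to call in 10; this pair is among those counted.

Where a further pair of the class comes in, the gap in free energy is estimated as the gap in electronic energy, plus or minus 0.7 kcal/mol in eight cases of ten; the barriers themselves move at least twice as far: 1.6 kcal/mol in the median against 0.2 kcal/mol; these numbers are on the change of the kind of energy alone, not on how true the harmonic treatment is.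

The gap of this pair moves by 0.6 kcal/mol, which lies within the 0.7 kcal/mol that covers eight cases of ten; and the order stands: the lower barrier is the ethoxy member's in electronic energy and in free energy.

How often such an estimate holds was counted on some computed cases of the class; for further cases it may hold less often.

On the same geometries the more reliable ωB97M-V/def2-TZVP gives electronic barriers of 25.4 kcal/mol for the ethoxy member and 32.1 kcal/mol for the 3-pyridyl member.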